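`N#C[C:5]1(C#N)[CH2:1][N:4]1c1ccc(Cl)cc1`

What happens to the bonds when this aziridine opens, and how high is the barrier for it?

Two bonds are at stake, C5-C1 and N4-C1, and the reaction as drawn carries their labels: `N#C[C:5]1(C#N)[CH2:1][N:4]1c1ccc(Cl)cc1>>N#C[C-:5](C#N)[N+:4](c1ccc(Cl)cc1)=[CH2:1]`. As drawn, from left to right, this step is a ring opening of an aziridine to an azomethine ylide.

Take the reactant first. C1, N4 and C5 make up a three-membered ring, and the molecule as drawn has no formal charge on any atom. C1 is the methylene corner of that ring and carries two hydrogens. C5 is the corner with no hydrogen: it carries two cyano groups, each joined to it through the cyano carbon. N4 is the ring nitrogen, and its third bond goes to a phenyl ring with a chlorine at the para position.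

Now read across the arrow. C5-C1 breaks, and this is the ring bond between the two carbons. N4-C1 rises to a double bond. The nitrogen remains attached to both carbons, C1 and C5. The drawing has no other change of bonds: the two cyano groups stay on C5, the chlorophenyl group stays on N4, and the two hydrogens stay on C1. One molecule stands on each side of the arrow, with the same atoms.

What is new in the product is an open chain of three atoms in place of the ring. N4 now bears a positive formal charge and C5 a negative one, and the two charges cancel over the molecule.

On geometries from B3LYP-D3(BJ)/def2-SVP throughout: electronic energies in the gas phase, with barriers from the reactant at its lowest located minimum. 24.5 kcal/mol at B3LYP-D3(BJ)/def2-SVP, 32.6 kcal/mol at ωB97M-V/def2-TZVP: this step's barrier moves by +8.1 kcal/mol between the two. The 57 steps of its class computed alike show +8.1 kcal/mol in the median for that change, eight of ten between +7.3 kcal/mol and +8.3 kcal/mol: this step lies inside that span. What to allow for on a next step of this class computed alike: 0.8 kcal/mol around the barrier at B3LYP-D3(BJ)/def2-SVP with the class's median added, as in eight of ten or more of these steps. On this step itself 24.5 kcal/mol with the median added gives 32.6 kcal/mol, 0.0 kcal/mol from the 32.6 kcal/mol at ωB97M-V/def2-TZVP: within that allowance.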